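`C[Se@@:7]([CH2:3][C:5](c1ncco1)=[CH2:4])=[O:9]`

The question: for this selenoxide, which bonds change between reactant and product, what barrier does the step have in two kinds of calculation, and what is to be allowed for on a next step of its class?

As drawn, selenium Se7 carries three groups: a methyl group, the oxygen O9 on a double bond, and the methylene carbon C3. C3 is joined to C5, and C5 bears two further groups: the methylene end C4, held by a double bond, and an oxazole ring, attached through the ring carbon that stands between the ring nitrogen and the ring oxygen. The reaction as drawn is `C[Se@@:7]([CH2:3][C:5](c1ncco1)=[CH2:4])=[O:9]>>C[Se:7][O:9][CH2:4][C:5](c1ncco1)=[CH2:3]`. The step drawn here, read from left to right, is a [2,3]-sigmatropic rearrangement of an allylic sulfoxide or selenoxide (the Mislow-Evans type).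

The reactant carries no formal charges, and selenium is drawn as a stereocentre. The oxazole, a five-membered ring with one nitrogen and one oxygen, stands on C5 on both sides of the arrow, and the methyl group stays on Se7. One new bond forms and one breaks: C4-O9 forms, joining the oxygen to the other end of the allyl unit, and C3-Se7 breaks. In the same step C5-C3 rises to a double bond, C4-C5 drops to a single bond, and Se7-O9 drops to a single bond. At the saddle point the reacting atoms Se7, O9, C4, C5 and C3 form a ring of five atoms. New in the product `[CH2:3]=[C:5]([CH2:4][O:9][Se:7]C)c1ncco1` is the link from selenium through O9 to C4, and the methylene end C3 on C5; selenium now bears the methyl group and O9 alone and is no longer a stereocentre.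

The geometries come from B3LYP-D3(BJ)/def2-SVP; the barriers, electronic energies in the gas phase, count from the reactant at its lowest located minimum. This step's barrier reads 9.2 kcal/mol at B3LYP-D3(BJ)/def2-SVP and 16.4 kcal/mol at ωB97M-V/def2-TZVP, a move by +7.2 kcal/mol. Its class, 99 steps computed alike, has a median of +12.1 kcal/mol for that change, with eight of ten from +7.3 kcal/mol to +13.6 kcal/mol: this step lies under the lower end of that span. The barrier at B3LYP-D3(BJ)/def2-SVP with the class's median added came within 4.8 kcal/mol of the barrier at ωB97M-V/def2-TZVP in eight of ten or more of these steps: allow for as much on a next step of the class. For this step the sum is 21.3 kcal/mol and the barrier at ωB97M-V/def2-TZVP 16.4 kcal/mol: 4.9 kcal/mol apart, outside the allowance; with nothing added the two barriers lie 7.2 kcal/mol apart; this step is one of the 99 steps counted.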